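`COc1cccc(/[C:3](=[N:4]\C)[N:8]=[N+:1]=[N-:7])c1`

At C3 of the starting molecule, `COc1cccc(/[C:3](=[N:4]\C)[N:8]=[N+:1]=[N-:7])c1`, three groups meet. The first is a benzene ring, which bears a methoxy group meta to the point where C3 is attached, and no other substituent. The second is N4, joined to C3 by a double bond and carrying a methyl group. The third is an azide chain, attached to C3 through N8; it runs on through the central N1, which bears the formal positive charge, to the terminal N7, which bears the formal negative charge. Read along the atoms, the sequence is N4, C3, N8, N1, N7: an open chain with the methyl group at one end and the formal negative charge at the other.

The drawn change joins the two ends of that chain. N4-N7 forms, and this new bond closes the ring. In the same step, N4-C3 and N8-N1 drop to single bonds and C3-N8 gains double-bond character. No bond breaks as drawn and no atom leaves, so the starting molecule and the product are isomers.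

The product is `COc1cccc(-[c:3]2[n:4](C)[n:7][n:1][n:8]2)c1`, a tetrazole. Its ring is five-membered, with one carbon and four nitrogens. Around that ring the atoms run C3, N4, N7, N1, N8 and back to C3. The methyl group stays on N4, now a ring nitrogen. The benzene ring stays on C3, now the ring carbon, and its methoxy group keeps its meta position. N7, N1 and N8 carry no substituent, and the product as drawn has no formal charges. The methyl group and the benzene ring thus stand on adjacent ring atoms, N4 and C3.

This reaction's class has a card, which rests on 34 reactions of our own computing; each is, as drawn, an azide-tetrazole ring closure, and has a path that joins its two ends; all of them start from an N-methylimidoyl azide. Energies are electronic energies at ωB97M-V/def2-TZVP//B3LYP-D3(BJ)/def2-SVP in the gas phase; a barrier counts from the minimum at the reactant end of the path. The card's median barrier is 13.8 kcal/mol, and eight of ten of its barriers lie between 13.6 kcal/mol and 14.0 kcal/mol. Tried on its own members, each left out in turn, the median of the others misses the calculated barrier by 0.2 kcal/mol on the mean; 100% of these estimates lie within two kcal/mol. For this reaction the estimate, the median of the other members, is 13.8 kcal/mol. Its calculated barrier is 13.8 kcal/mol. That lies inside the span of the card's middle eight tenths. The estimate came out exactly right, to the tenth; the card's mean error is 0.2 kcal/mol. At the saddle point, N4-N7 measures 2.18 Å to 2.20 Å in eight of ten of the card's reactions, 2.19 Å by the card's estimate and 2.20 Å in the calculation. As judged by how far its bonds have changed, the saddle point is early.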